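I begin where the forecaster began, with the drawn step: `N#C[C@@H]1CC[C@@H]([C:9]#[CH:8])N1C(=O)[C@@H](N)C1CCCCC1.Fc1ccc(C[N:1]=[N+:6]=[N-:3])cc1>>N#C[C@@H]1CC[C@@H]([c:9]2[cH:8][n:1](Cc3ccc(F)cc3)[n:6][n:3]2)N1C(=O)[C@@H](N)C1CCCCC1`. In kind, the step is a cycloaddition of an azide to a terminal alkyne that gives the 1,4-triazole.

The forecaster thought the alkyne would get no help from direct conjugation. The forecaster reasoned that the ring carbon bearing the amide nitrogen should hardly lower the barrier. The methylene should insulate the azide from the fluorinated ring. The forecaster assumed an ordinary alkyl azide on that side. The forecaster judged that the main cost would be the distortion of both partners. Contact between the fluorobenzyl ring and the amide, cyclohexyl and pyrrolidine portions should stabilise the transition state. The forecaster expected that contact to take something off the barrier.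

I fix the labels now. C8 is the terminal alkyne carbon, and C9 carries the nitrogen ring. N1 carries the fluorobenzyl group, and N3 is the far end of the azide. N6 stands between them. C8-N1 forms and C9-N3 forms.

The forecaster expected both forming bonds to be long. It reasoned that a strongly exothermic step should have an early transition state. The forecaster thought the terminal carbon C8 could approach more closely. The forecaster expected the ring on C9 to keep C9-N3 the longer of the two.

I turn to the calculation, and energies come first. The scale is gas-phase electronic energy, from the separated molecules. A neural network potential named OrbMol v2 produced geometries and energies. The potential imitates ωB97M-V with def2-TZVPD. A small network taught on related steps at the potential's target DFT level corrected both geometries and energies.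

I want the height of the climb. The calculation arrives at an activation barrier of 14.7 kcal/mol. The blind guess of 15.0 kcal/mol for the barrier proved 0.3 kcal/mol too high. The barrier comes from one starting conformer.

Next I set the two sides against each other. The step has a reaction energy of -80.7 kcal/mol between the separate, relaxed molecules of the two sides.

Now I look inside the saddle point. GFN2-xTB provided the Wiberg bond orders and the charges. The two forming bonds show a bond order of 0.26 for C8-N1 at the transition state and a bond order of 0.24 for C9-N3. The alkyne bond carries a bond order of 2.60 for C8-C9. The azide has a bond order of 1.47 for N1-N6 and a bond order of 2.11 for N6-N3.

Distances remain. I want the product as a yardstick. The product shows C8-N1 measuring 1.35 Å at the product end of the path and C9-N3 measuring 1.36 Å at the path's product end.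

Then I go back to the saddle point. The optimised structure shows C8-N1 measuring 2.12 Å at the saddle point. The guess of 2.10 Å for C8-N1 turned out 0.02 Å too short. The partner bond shows C9-N3 at 2.22 Å at the saddle. The guess of 2.20 Å for C9-N3 ended up 0.02 Å too short.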